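`O=c1c2c([c:7]c(n3c2nc2c3cccc2)OC[CH:8]=[CH2:6])c2ccccc2o1`

The radical carbon C7 in `O=c1c2c([c:7]c(n3c2nc2c3cccc2)OC[CH:8]=[CH2:6])c2ccccc2o1>>c1cccc2c1n1c3[c:7]([C@H:8](CO3)[CH2:6])c3c(c1n2)c(oc1ccccc13)=O` is bonded to the ring carbon that bears the allyloxy group. In that chain an oxygen and a methylene link the ring to C8, the internal alkene carbon, and C6 is the terminal alkene carbon. The change drawn is a closure of a five-membered ring by an aryl radical at an allyl group. C8-C7 is the new bond, and C6-C8 drops to a single bond, leaving the unpaired electron on C6 in the product.

The forecaster reasoned that the radical at C7 should be very reactive, with its unpaired electron in an in-plane orbital outside the pi system. It argued that a strong new bond and the loss of a high-energy radical should make the step strongly exothermic. Such a step was expected to have an early transition state with a long forming bond. The forecaster judged that the main costs would be the twist of the allyl chain over the radical lobe and the closing of the new ring. It concluded that the tether should be the source of the barrier, since additions of aryl radicals between separate molecules would have almost none.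

The reactant alkene shows C6-C8 measuring 1.32 Å in the path's first minimum. The optimised transition state shows C8-C7 measuring 2.28 Å in the transition structure, alongside C6-C8 measuring 1.35 Å at the saddle. The guess of 2.32 Å for C8-C7 proved 0.04 Å too long. For comparison, the step gives a C8-C7 separation of 1.53 Å in the path's last minimum and C6-C8 measuring 1.49 Å at the path's end.

How large is the barrier? The neural network potential OrbMol v2 supplied both energies and geometries. Here, the scale is gas-phase electronic energy, from the reactant-side minimum. The step has a 2.7 kcal/mol barrier. The blind guess of 6.0 kcal/mol for the barrier lay 3.3 kcal/mol too high. The overall balance is a reaction energy of -30.9 kcal/mol, from one end of the path to the other. A single starting conformer stands behind the barrier. The potential was fitted to ωB97M-V with def2-TZVPD.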